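How high is the barrier for `COC(=O)[C:5](NC(C)=O)=[CH2:3].FC(F)(F)[C:7](=[O:1])[O:6][OH:2]>>COC(=O)[C@:5]1(NC(C)=O)[CH2:3][O:2]1.FC(F)(F)[C:7]([OH:1])=[O:6]`, and how much does that number depend on the level of theory?

Let us start with the bonds. C3-O2 and C5-O2 form, so O2 bridges C3 and C5 in a three-membered ring. O2-O6 breaks, and this takes O2 away from the peracid. O2-H2 breaks too, and H2-O1 forms, which places the hydrogen on the other oxygen of that molecule. In the alkene, C3-C5 drops to a single bond. On the side of the trifluoromethyl group, O6-C7 rises to a double bond and C7-O1 drops to a single bond.

The step drawn here, read from left to right, is an epoxidation of an alkene by a peracid (the Prilezhaev reaction).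

The saddle point and the minima on both sides were optimised at B3LYP-D3(BJ)/def2-SVP. Every other level here is a single point on those geometries. So there are three questions to ask. How high is the barrier on the optimised structures themselves? What do the other two levels give for the same saddle point? And how far apart do the numbers stand?

For the energies that come now, the level is B3LYP-D3(BJ)/def2-SVP in the gas phase, the energies are given in electronic energy and a barrier is counted from the separated molecules, unless something else is named. For the optimised structures themselves, the calculation gives a 3.4 kcal/mol barrier at B3LYP-D3(BJ)/def2-SVP in the gas phase, in electronic energy, above the separated molecules. The first single point brings a 15.7 kcal/mol barrier at M06-2X/6-311+G(d,p)//B3LYP-D3(BJ)/def2-SVP in the gas phase, in electronic energy, above the separated molecules. Beside it stands a 15.8 kcal/mol barrier at ωB97X-D/def2-TZVP//B3LYP-D3(BJ)/def2-SVP in the gas phase, in electronic energy, above the separated molecules.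

Now the energy between the two sides of the step, with the ring compound and the acid on the right. The optimised structures come with a reaction energy of -44.7 kcal/mol at B3LYP-D3(BJ)/def2-SVP in the gas phase, in electronic energy, between the separate, relaxed molecules of the two sides. The first single point yields a reaction energy of -52.5 kcal/mol at M06-2X/6-311+G(d,p)//B3LYP-D3(BJ)/def2-SVP in the gas phase, in electronic energy, between the separate, relaxed molecules of the two sides. The second one yields a reaction energy of -48.2 kcal/mol at ωB97X-D/def2-TZVP//B3LYP-D3(BJ)/def2-SVP in the gas phase, in electronic energy, between the separate, relaxed molecules of the two sides.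

That leaves the distance between the barriers, taken in the same order.

With B3LYP-D3(BJ)/def2-SVP as the reference, M06-2X/6-311+G(d,p)//B3LYP-D3(BJ)/def2-SVP gives a barrier, counted from the separated molecules, that is 12.3 kcal/mol higher, in electronic energy in the gas phase. Likewise, with B3LYP-D3(BJ)/def2-SVP as the reference, ωB97X-D/def2-TZVP//B3LYP-D3(BJ)/def2-SVP gives a barrier, counted from the separated molecules, that is 12.4 kcal/mol higher, in electronic energy in the gas phase.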